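The isopropyl member: `CC(C)[C:5]([O:3][CH2:7][CH:9]=[CH2:1])=[S:6]>>CC(C)[C:5](=[O:3])[S:6][CH2:1][CH:9]=[CH2:7]`. The trifluoromethyl member: `FC(F)(F)[C:5]([O:3][CH2:7][CH:9]=[CH2:1])=[S:6]>>FC(F)(F)[C:5](=[O:3])[S:6][CH2:1][CH:9]=[CH2:7]`. Read from left to right, both reactions drawn here are of one class: each is a [3,3] rearrangement of an O-allylic thiono compound to the S-allylic thiolo compound, drawn as one step.

One group is swapped between the two structures: the isopropyl member has an isopropyl group on C5, and the trifluoromethyl member has a trifluoromethyl group on that same atom. The rest of the drawing and its labels are shared by both reactions. Each reactant has C5 double-bonded to S6 and single-bonded to O3. O3 carries an allyl chain: C7 is the methylene on oxygen, then comes C9, then the alkene end C1. Read along the atoms, S6, C5, O3, C7, C9 and C1 make a chain of six atoms. S6-C1 forms between the two ends of that chain, and O3-C7 breaks in the middle of it. C5-O3 rises to a double bond and S6-C5 drops to a single bond. C7-C9 rises to a double bond and C9-C1 drops to a single bond. The swapped group sits on neither of the bonds that form or break: C5 is bonded directly to O3 and S6, the atoms that lose and gain a bond, so the group is next to them. Each product has its group still on C5, now a carbonyl carbon, and S6 carries the allyl chain through C1, with C7 as the alkene end.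

The geometries come from B3LYP-D3(BJ)/def2-SVP for both kinds of energy, the harmonic frequencies from the same level; gaps of 1.0 kcal/mol or less are left uncalled; both members' barriers are counted from the reactant at its lowest located minimum; all barriers here come from one level, B3LYP-D3(BJ)/def2-SVP, in the gas phase; the free energies are for 298.15 K, each molecule taken as an ideal gas at 1 atm.

The isopropyl member comes to a barrier of 27.6 kcal/mol in electronic energy, the trifluoromethyl member to one of 24.9 kcal/mol; the trifluoromethyl member's is the lower by 2.7 kcal/mol.

The isopropyl member's barrier stands at 26.9 kcal/mol and the trifluoromethyl member's at 24.2 kcal/mol in free energy: the two lie 2.7 kcal/mol apart, and the trifluoromethyl member has the lower barrier.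

From electronic energy to free energy the isopropyl member's barrier moves by -0.7 kcal/mol and the trifluoromethyl member's by -0.7 kcal/mol; the gap, the trifluoromethyl member's barrier less the isopropyl member's, stays at -2.7 kcal/mol: unchanged to the tenth.

With 143 pairs of 121 reactions of this class counted, a gap moves by 0.5 kcal/mol in the median where a barrier moves by 0.8 kcal/mol (sizes alone), and by 1.1 kcal/mol or less in eight pairs of ten; counted over the 79 pairs whose gap is called in electronic energy: the same order in free energy in 61, the other order in none, too close to call in 18; the count takes in this pair too.

Turning to a further pair of the class, the gap in free energy is estimated as the gap in electronic energy, plus or minus 1.1 kcal/mol in eight cases of ten; a single barrier moves further, though by less than twice as much: 0.8 kcal/mol in the median against 0.5 kcal/mol; how true the harmonic treatment is lies outside these numbers.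

With 0.0 kcal/mol, the move of this pair's gap lies within the allowance of 1.1 kcal/mol; the pair's order holds: the trifluoromethyl member has the lower barrier in electronic energy and in free energy.

How often such an estimate holds was counted on some computed cases of the class; for further cases it may hold less often.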